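The forecaster mistakenly judged at first glance that an unsubstituted methylene end should be a fairly nucleophilic carbon, though in a nitrone that carbon is the electrophilic end. Before we follow that thought, look with me at the step as drawn: `COC(=O)C[N+:8](=[CH2:2])[O-:7].Clc1ccc([C:4]#[CH:3])cc1>>COC(=O)C[N:8]1[CH2:2][C:4](c2ccc(Cl)cc2)=[CH:3][O:7]1`. The step drawn here, read from left to right, is a 1,3-dipolar cycloaddition of a nitrone to an alkyne. Partner A is `[CH2:2]=[N+:8]([O-:7])CC(=O)OC`, which bears C2, O7 and N8, and partner B is `[CH:3]#[C:4]c1ccc(Cl)cc1`, which bears C3 and C4.

What can you read off the drawing? C2 is a methylene carbon, double-bonded to N8. N8 carries the formal positive charge and O7 the formal negative one. N8 also bears a methylene group that leads to the ester group. On the other side, C4 bears the para-chlorophenyl ring, and C3 is the terminal carbon with its hydrogen.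

Which bonds have to change? Two bonds form, C2-C4 and O7-C3. C2-N8 drops to a single bond, and C4-C3 drops from a triple to a double bond. Trace the product and you walk round a five-membered ring of N8, C2, C4, C3 and O7.

Now put yourself in the forecaster's chair, with structures and nothing else. What would you say about the two new bonds? The forecaster mistook C2 for the better nucleophile, which in a nitrone is the oxygen. It reasoned that the aryl ring activated C4, which is probably mistaken, as such a ring mainly activates the terminal carbon, C3. The forecaster expected C2-C4 to be the more advanced bond at the transition state, with O7-C3 lagging. Each of the two lengths was guessed on that footing, C2-C4 as the shorter one.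

How high should the barrier be? The forecaster reasoned that a linear alkyne had a geometric reorganization to pay for. It also noted that this nitrone had no strong activating group. The forecaster guessed a figure for the barrier from those two points.

And where on the path should the saddle point lie? The forecaster reasoned that an exothermic closure of the ring would place the transition state early. Both forming bonds should then still be long.

Now turn to the calculation, and begin with the terms for every energy to come: what follows is electronic energy at ωB97M-V/def2-TZVP on geometries from B3LYP-D3(BJ)/def2-SVP in the gas phase, with each barrier counted from the separated molecules, wherever nothing else is named. What does the whole step release? Between the two sides stands a reaction energy of -53.4 kcal/mol at ωB97M-V/def2-TZVP//B3LYP-D3(BJ)/def2-SVP in the gas phase, in electronic energy, between the separate, relaxed molecules of the two sides. How high is the climb on the way there? The calculation arrives at a barrier of 10.9 kcal/mol at ωB97M-V/def2-TZVP//B3LYP-D3(BJ)/def2-SVP in the gas phase, in electronic energy, above the separated molecules. The blind forecast of 15.5 kcal/mol for the barrier in electronic energy above the separated molecules at ωB97M-V/def2-TZVP//B3LYP-D3(BJ)/def2-SVP in the gas phase turned out 4.6 kcal/mol too high.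

What about the frontier orbitals of the two partners? Here the gap from the HOMO of partner A to the LUMO of partner B at B3LYP-D3(BJ)/def2-SVP, 4.9 eV, is smaller than the gap from the HOMO of partner B to the LUMO of partner A at B3LYP-D3(BJ)/def2-SVP, 5.6 eV.

Next, go to the geometry of the saddle point and take the carbon-carbon contact. The optimised structure has C2-C4 measuring 2.27 Å at the transition state. The forecast of 2.18 Å for C2-C4 turned out 0.09 Å too short, which counts as a hit.

And the contact between oxygen and the terminal carbon? That one stands with O7-C3 measuring 2.05 Å. The forecast of 2.32 Å for O7-C3 turned out 0.27 Å too long.

To give you a scale for those distances, the finished ring has C2-C4 measuring 1.52 Å at the product end of the path and O7-C3 measuring 1.36 Å.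

Lengths are one ruler, and bond orders are another. For the terms of that second ruler, the bond orders are of Wiberg's kind, in the IAO basis and the charges are IAO charges, at B3LYP-D3(BJ)/def2-SVP. What do the new bonds look like on it? At the saddle point, the bond order of C2-C4 at the transition state, 0.30, and that of O7-C3, 0.35, are about the same. The bonds already in place carry a C2-N8 bond order of 1.41 at the transition state, a C4-C3 bond order of 2.44 and an N8-O7 bond order of 1.22.

What happens to the charge on the oxygen end? You start from O7 with a charge of -0.50 e at the reactant end of the path and reach O7 with a charge of -0.41 e at the transition state. Its new partner goes from C3 with a charge of -0.22 e at the reactant end of the path to C3 with a charge of -0.14 e at the transition state.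

How does the path itself run? In the calculation, the path runs in one stage, and along the path C2-C4 and O7-C3 change together.

How far have the bonds come at the top? On the scale from reactants to product, C2-C4 has covered 30% of the way to its product bond order at the transition state, and O7-C3 has covered 31% of the way to its product bond order. Put both forming bonds on one figure: on average the two forming bonds stand at 31% of their change in bond order. The blind forecast that the transition state would be early holds: the saddle point is early.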